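We have this on the board: `N(c1nc(nc(N)n1)NCCCO)C(=O)c1ccc(cc1)-[c:1]1[n:9][n:2][c:6]([n:10][n:8]1)C.C1C[CH:7]=[CH:4]1>>C(CNc1nc(nc(N)n1)NC(c1ccc([C@@:1]23[N:9]=[N:2][C@:6](C)([C@@H:7]4[C@H:4]3CC4)[N:10]=[N:8]2)cc1)=O)CO`. The forecaster reasoned that the tetrazine ring should act as the diene through C1 and C6. It expected the double bond of the four-membered ring to act as the dienophile. The forecaster was shown the drawings, the bonds that change, the method and what was asked, but no number.

Let us read the drawing ourselves before we go on. We call the molecule with the six-membered ring of four nitrogens and two carbons the substrate, and we call its partner the cyclobutene. C1 carries the aryl group and C6 carries the methyl group. C4 and C7 are the two doubly bonded carbons of the four-membered ring. Two bonds form, C1-C4 and C6-C7. C4-C7 turns into a single bond, and N2-N9 and N8-N10 each rise to a double bond. In the product C1 and C6 are the bridgeheads of the bicycle, joined by two bridges of two nitrogens each and by a third bridge made of C4 and C7.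

The reaction is a cycloaddition of an alkene to a tetrazine, as far as the bicycle that still holds nitrogen.

How high should the barrier be? The forecaster reasoned that the tetrazine should have a low-lying acceptor orbital. It expected the aryl group with its amide to lower that orbital slightly. It expected the methyl group to raise it a little. The forecaster judged the cyclobutene to be electronically unactivated. It thought the double bond of the cyclobutene should be easier to distort than that of an open alkene. The forecaster also reasoned that the bound partners would have to give up some of their attraction, and it expected this to add to the barrier.

And the two forming bonds? The forecaster expected the two ends of the tetrazine to behave differently. It reasoned that C6 should have no conjugation to lose on pyramidalising. It expected C1 to prefer to stay planar and to keep its overlap with the benzene ring. The forecaster concluded that C6-C7 should be the shorter bond at the transition state, and it expected C1-C4 to be the longer one.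

Now we turn to the calculation. For everything that comes now, gas-phase electronic energy is meant, counted from the partners' complex. A neural network potential named OrbMol v2 gave both energies and geometries. The potential was fitted to ωB97M-V with def2-TZVPD. A small network trained on related steps at the potential's target DFT level corrected geometries and energies alike.

How high is the climb? The calculation arrives at a barrier that comes to 14.9 kcal/mol, and the blind guess of 16.0 kcal/mol for the barrier lies 1.1 kcal/mol over the calculated value. Across the whole step we have a -23.4 kcal/mol reaction energy, from one end of the path to the other. The barrier counts from a single conformer and arrangement of the partners, and a lower one is not ruled out.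

Let us now look inside the transition state. Charges and Wiberg bond orders come from GFN2-xTB. Between the partners, the substrate has taken up electron density at the saddle point, and the cyclobutene has given up electron density at the transition state. Around C1 the ring bonds show N9-C1 with a bond order of 1.23 in the transition state and C1-N8 with a bond order of 1.24. Around C6 we read C6-N2 with a bond order of 1.23 and C6-N10 with a bond order of 1.23. The two nitrogen pairs come in with N2-N9 with a bond order of 1.54 and N8-N10 with a bond order of 1.54. In the cyclobutene we find C4-C7 with a bond order of 1.52.

Now the new bond at C6, with C6-C7 with a bond order of 0.32. In the product this bond has a C6-C7 length of 1.54 Å at the path's end. The optimised saddle point shows a C6-C7 distance of 2.11 Å in the transition structure, and the guess of 2.17 Å for C6-C7 is 0.06 Å longer than the calculated value.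

We go over to the new bond at C1, with C1-C4 with a bond order of 0.27. In the product we see C1-C4 measuring 1.55 Å at the end of the path. The saddle point gives a C1-C4 distance of 2.18 Å at the saddle, and the forecast of 2.29 Å for C1-C4 is 0.11 Å longer than the calculated value.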